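Notes to self on one step, drawn as `N#Cc1cccc([N:4]=[N+:7]=[N-:8])c1.CO[C:1](C)=[CH2:3]>>CO[C@@:1]1(C)[N:4](c2cccc(C#N)c2)[N:7]=[N:8][CH2:3]1`.

The forecaster reasoned that the methoxy group on C1 would push electron density onto the terminal carbon C3 and make C3 the nucleophilic end of the alkene. It reasoned that the cyano group on the aryl ring would pull density away from N4 and make the azide a better acceptor. It thought that N8 would carry the larger acceptor coefficient.

As drawn, from left to right, this step is a 1,3-dipolar cycloaddition of an azide to an alkene.

Partner A is `N#Cc1cccc([N:4]=[N+:7]=[N-:8])c1`, which bears N4, N7 and N8, and partner B is `[CH2:3]=[C:1](C)OC`, which bears C1 and C3.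

Reading the drawing: two bonds form, N4-C1 and N8-C3, and they close a five-membered ring. In that ring C1 carries the methyl and methoxy groups, N4 carries the aryl ring, and C3 is the methylene end of the old alkene.

Back to the forecast. The main interaction should run from the donor orbital of the alkene to the acceptor orbital of the azide. The bond between C3 and N8 should therefore be the one that has come further at the transition state. The forecaster expected N8-C3 to be the shorter forming bond and N4-C1 the longer one. It reasoned that methyl and methoxy on C1 would add to the length of N4-C1.

For the height, the forecaster judged that the frontier gap would be small because the cyano group should lower the acceptor level and the methoxy group should raise the donor level. It expected the ring closure to be strongly exothermic. It reasoned that the transition state should sit on the reactant side with only partial bond formation. The forecaster concluded that the saddle point would be early, and it put a figure on the barrier from the complex of the two partners.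

Now the calculation. The saddle point on this path has a single imaginary frequency of 311i cm-1.

Take the bond at the substituted carbon. The optimised structure has N4-C1 at 2.34 Å at the transition state. The forecast of 2.35 Å for N4-C1 came out 0.01 Å too long, which counts as a hit.

On to the methylene end, where the same structure has N8-C3 at 2.03 Å. The forecast of 2.10 Å for N8-C3 came out 0.07 Å too long, which counts as a hit.

For scale, the finished ring has N4-C1 at 1.47 Å at the product end of the path and N8-C3 at 1.47 Å.

Next, how far the bonding has come. Here by bond order is meant the Wiberg bond order in the IAO basis, by charge the IAO charge, at B3LYP-D3(BJ)/def2-SVP. Back at the saddle point, the two new bonds carry a bond order of 0.20 for N4-C1 at the transition state and a bond order of 0.44 for N8-C3. The three bonds inherited from the partners stand at a bond order of 1.36 for N4-N7, a bond order of 1.42 for C1-C3 and a bond order of 2.03 for N7-N8. In terms of progress, N4-C1 stands at 21% of its change in bond order, and N8-C3 stands at 44% of its change in bond order. Averaged over the pair, the two forming bonds have made 33% of their change in bond order on average.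

The blind forecast that the transition state would be early holds: the saddle point is early.

Then the flow of charge between the molecules: partner B has given up 0.25 e of charge at the transition state, and partner A has taken up 0.25 e of charge at the transition state. For the orbitals, the gap from the HOMO of partner B to the LUMO of partner A at B3LYP-D3(BJ)/def2-SVP, 4.1 eV, is smaller than the gap from the HOMO of partner A to the LUMO of partner B at B3LYP-D3(BJ)/def2-SVP, 8.0 eV.

Last comes the energy. Energies are given in electronic energy at ωB97M-V/def2-TZVP//B3LYP-D3(BJ)/def2-SVP in the gas phase and a barrier is counted from the complex of the two partners, unless something else is named. Across the whole step the calculation gives a reaction energy that comes to -26.7 kcal/mol between the minima at the two ends of the path, in electronic energy at ωB97M-V/def2-TZVP//B3LYP-D3(BJ)/def2-SVP in the gas phase.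

And the height of the saddle point? Level after level on the same structures (the saddle point and the minima on both sides, from B3LYP-D3(BJ)/def2-SVP), the barrier in electronic energy above the complex of the two partners in the gas phase reads 17.3 kcal/mol at B3LYP-D3(BJ)/def2-SVP, 19.4 kcal/mol at B3LYP-D3(BJ)/def2-TZVP, 18.7 kcal/mol at PBE0-D3(BJ)/def2-TZVP, 21.4 kcal/mol at ωB97X-D/6-311+G(d,p) and 22.7 kcal/mol at ωB97M-V/def2-TZVP.

The blind forecast of 16.0 kcal/mol for the barrier in electronic energy above the complex of the two partners at ωB97M-V/def2-TZVP//B3LYP-D3(BJ)/def2-SVP in the gas phase came out 6.7 kcal/mol too low.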